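`COC[C@H:3]([O:6][CH:1]=[CH2:7])[CH:5]=[CH2:8]`

Ring of six atoms in which the bonds change: C1, O6, C3, C5, C8, C7 and round to C1, a boat at the saddle point. In the reactant, `[CH2:7]=[CH:1][O:6][C@H:3]([CH:5]=[CH2:8])COC`, this ring is still open: a chain of six atoms whose two ends, C7 and C8, are unconnected. With labels: `COC[C@H:3]([O:6][CH:1]=[CH2:7])[CH:5]=[CH2:8]`.

Walking along the chain. C7 is a methylene end, doubly bonded to C1. C1 carries one hydrogen and is attached to the ether oxygen O6. O6 is bonded to C3, the one stereocentre in the molecule. C3 holds a hydrogen, a methoxymethyl group outside the ring, and C5. C5 carries one hydrogen and is doubly bonded to C8, the other methylene end. So this is an open-chain ether with an alkene unit on each side of O6, and the methoxymethyl group on C3 is the one substituent on the six atoms.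

What happens at these atoms, all in the same step: C7-C8 forms, joining the two methylene ends, and O6-C3 breaks, cutting the ether apart. C1-O6 rises to a double bond. C3-C5 rises to a double bond as well. C7-C1 drops to a single bond, and so does C5-C8.

The product is `COC/C=C/CCC=O`, with labels `COC/[CH:3]=[CH:5]/[CH2:8][CH2:7][CH:1]=[O:6]`, an open-chain aldehyde. C1 is the aldehyde carbon and O6 its oxygen. C7 and C8 are now two neighbouring methylene groups, and they link C1 to C5. The methoxymethyl group stays on C3, which is now an alkene carbon with one hydrogen and no longer a stereocentre. The new alkene is drawn trans, with the methoxymethyl group on C3 and the chain through C8 on C5 at opposite sides.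

A card of this reaction's class is counted over 42 reactions that we have computed ourselves, each with a path that joins its two ends; each is, as drawn, a Claisen-type [3,3]-sigmatropic rearrangement of an allyl vinyl or allyl aryl ether, sulfide or amine; all of them are computed here along the path that passes through a boat-shaped saddle point and forms the new stereogenic double bond in the (E) form, and start from a 4-substituted allyl vinyl ether. A barrier counts from the minimum at the reactant end of the path; all energies are electronic, at ωB97M-V/def2-TZVP//B3LYP-D3(BJ)/def2-SVP in the gas phase. The card's barriers have a median of 34.6 kcal/mol; eight of ten lie between 32.3 kcal/mol and 36.5 kcal/mol. The card's test on itself: each member is left out in turn and given the median of the others; the mean absolute error is 1.3 kcal/mol, and 76% of the estimates lie within two kcal/mol. The card's estimate for this reaction, made without it, comes to 34.6 kcal/mol. The barrier from the calculation itself is 36.6 kcal/mol. Among the card's barriers this one lies at the upper edge of the span that holds eight of ten. The estimate is 2.0 kcal/mol too low; this miss is larger than the card's mean error, 1.3 kcal/mol. At the saddle point, for C7-C8 eight of ten of the card's reactions have 2.45 Å to 2.62 Å, the card estimates 2.56 Å, and the calculation gives 2.45 Å; for O6-C3 eight of ten of the card's reactions have 2.00 Å to 2.08 Å, the card estimates 2.02 Å, and the calculation gives 2.02 Å. Judged by how far the bond changes have come, the transition state is central.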